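`C1CCN([C:9]2=[CH:3][CH2:1]C[CH2:5]2)C1`

A pyrrolidine ring sits through its nitrogen on C9 of the five-membered carbon ring in `C1CCN([C:9]2=[CH:3][CH2:1]C[CH2:5]2)C1>>C1CCN([C:9]2=[CH:5]C[CH:1]=[CH:3]2)C1.[H][H]`. As drawn, from left to right, this step is a loss of dihydrogen from a five-membered ring (a 1,4-elimination across the ring).

C9 carries no hydrogen and is joined by a double bond to C3, which bears one hydrogen. The two carbons that give up hydrogen stand on either side of this double bond: C5 is a ring methylene bonded directly to C9, the carbon with the nitrogen, and C1 is a ring methylene bonded directly to C3. One further ring methylene, without a label, links C1 to C5. C5 and C1 each carry two hydrogens, and the ones that react are H5 on C5 and H1 on C1. The C5-H5 and C1-H1 bonds break, and the new H5-H1 bond forms, which gives dihydrogen. C9-C3 drops to a single bond. C5-C9 and C3-C1 each rise to a double bond. What is new in `[CH:1]1=[CH:3][C:9](N2CCCC2)=[CH:5]C1` is a diene within the ring, and C5 and C1 now each bear one hydrogen.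

Gas phase, electronic energies, barriers from the reactant at its lowest located minimum; the geometries come from B3LYP-D3(BJ)/def2-SVP. Between M06-2X/def2-TZVP and ωB97M-V/def2-TZVP this step's barrier moves by -1.1 kcal/mol: from 65.9 kcal/mol to 64.8 kcal/mol. In its class the 266 steps computed alike have a median move of -1.1 kcal/mol; eight of ten moves range from -1.7 kcal/mol to -0.9 kcal/mol: this step lies inside that span. Take what M06-2X/def2-TZVP gives for the barrier of a next step computed alike, add the class's median, and the result estimates the ωB97M-V/def2-TZVP barrier within an allowance of 0.6 kcal/mol: eight of ten or more of the steps counted came within the allowance. This step's own barriers, 65.9 kcal/mol at M06-2X/def2-TZVP and 64.8 kcal/mol at ωB97M-V/def2-TZVP, differ by 1.1 kcal/mol; the median puts the sum at 64.8 kcal/mol, a distance of 0.0 kcal/mol: within the allowance. This step is itself among the 266 steps counted.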